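Start with what hangs on the reacting carbons. In `CC(=O)/[CH:7]=[CH:4]\[CH:6]=[CH:2]/[CH:9]=[CH2:5]` the chain is a triene whose two ends are C5 and C7. C5 is a plain methylene end. C7 carries one hydrogen and the acetyl group, and its double bond to C4 runs straight on into the carbonyl. The product `CC(=O)[C@H:7]1[CH2:5][CH:9]=[CH:2][CH:6]=[CH:4]1` is a six-membered ring with the acetyl group now on a saturated carbon. Read from the drawings, C5-C7 forms. C5-C9, C2-C6 and C4-C7 each drop to a single bond. C9-C2 and C6-C4 each rise to a double bond. The saddle point studied has the acetyl carbonyl group turned s-trans to the reacting C4-C7 double bond.

The forecaster reasoned that the most stable form of the open chain would be an extended one, not the coiled form that can close. It reasoned that the climb should therefore include turning both formal single bonds of the triene and giving up the flatness of the conjugated chain, on top of the closure itself. The forecaster judged that the acetyl group would speed things only slightly, so it expected a barrier typical of this kind of ring closure. For the energy balance, the forecaster argued that trading a pi bond for a sigma bond should pay well. It thought that the ketone would give up its conjugation once C7 is saturated, and that this should take something back.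

For the energies, the level is ωB97M-V/def2-TZVP//B3LYP-D3(BJ)/def2-SVP in the gas phase and the energies are given in electronic energy, unless something else is named; a barrier is counted from the reactant at its lowest located minimum. On that footing the calculation gives a barrier in electronic energy above the reactant at its lowest located minimum at ωB97M-V/def2-TZVP//B3LYP-D3(BJ)/def2-SVP in the gas phase that comes to 30.1 kcal/mol. On the height of the climb: the blind forecast of 30.0 kcal/mol for the barrier in electronic energy above the reactant at its lowest located minimum at ωB97M-V/def2-TZVP//B3LYP-D3(BJ)/def2-SVP in the gas phase was 0.1 kcal/mol too low, which counts as a hit. The closure itself comes with a reaction energy of -18.4 kcal/mol in electronic energy between the separate, relaxed molecules of the two sides at ωB97M-V/def2-TZVP//B3LYP-D3(BJ)/def2-SVP in the gas phase. The blind forecast of -14.0 kcal/mol for the reaction energy in electronic energy between the separate, relaxed molecules of the two sides at ωB97M-V/def2-TZVP//B3LYP-D3(BJ)/def2-SVP in the gas phase was 4.4 kcal/mol too high.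

The same saddle point can be quoted in other kinds of energy. With the zero-point term, going from electronic energy to electronic energy with zero-point energy at B3LYP-D3(BJ)/def2-SVP in the gas phase moves the barrier, counted from the reactant at its lowest located minimum, by 0.5 kcal/mol, which counts as about the same. The enthalpy of activation is the gap in heat content between saddle point and reactant, that is, the electronic gap with zero-point and thermal terms put on. For this step, going from electronic energy to enthalpy at B3LYP-D3(BJ)/def2-SVP in the gas phase lowers the barrier, counted from the reactant at its lowest located minimum, by 1.3 kcal/mol, and the result is a barrier in enthalpy above the reactant at its lowest located minimum at ωB97M-V/def2-TZVP//B3LYP-D3(BJ)/def2-SVP in the gas phase that comes to 28.8 kcal/mol. The next kind is the harmonic free energy, with a barrier in free energy (harmonic, 1 atm) above the reactant at its lowest located minimum at ωB97M-V/def2-TZVP//B3LYP-D3(BJ)/def2-SVP in the gas phase that comes to 31.0 kcal/mol. Treating the low modes after Grimme leaves a barrier in free energy (low modes after Grimme, 1 atm) above the reactant at its lowest located minimum at ωB97M-V/def2-TZVP//B3LYP-D3(BJ)/def2-SVP in the gas phase that comes to 30.7 kcal/mol. At the other standard state one finds a barrier in free energy (low modes after Grimme, 1 M) above the reactant at its lowest located minimum at ωB97M-V/def2-TZVP//B3LYP-D3(BJ)/def2-SVP in the gas phase that comes to 30.7 kcal/mol.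

There remains the starting point of the count. Following the path back from the saddle point ends in a minimum of its own, and from there the calculation finds a barrier in electronic energy above the minimum at the reactant end of the path at ωB97M-V/def2-TZVP//B3LYP-D3(BJ)/def2-SVP in the gas phase that comes to 21.3 kcal/mol.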